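A cyano group and a bromophenyl group sit on the two ends of one ring double bond in this step: `N#C[C:1]1=[C:4](c2ccc(Br)cc2)[C@H:6]2O[C@@H:2]1[CH:5]=[CH:7]2>>N#C[c:1]1[c:4](-c2ccc(Br)cc2)[cH:6]o[cH:2]1.[CH:7]#[CH:5]`. The cyano group is on C1 and the bromophenyl group is on C4. Next to C1 stands C2, and next to C4 stands C6, and an oxygen bridge joins C2 and C6. The other bridge is plain: C5 and C7 each carry one hydrogen and share a double bond, with C5 tied to C2 and C7 tied to C6. Two bonds break, C6-C7 and C2-C5. The two carbons of that plain bridge leave as acetylene. The furan left behind has a five-membered ring with the cyano group and the bromophenyl group on neighbouring carbons.

As drawn, from left to right, this step is a retro-Diels-Alder loss of an alkyne from a 7-oxanorbornadiene to a furan.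

From the structures the forecaster expected one transition state and a path running in a single stage, with no intermediate. The forecaster reasoned that gaining the furan ring and a free triple bond would give the step a large driving force, and it thought this would lower the barrier. The forecaster pictured some polar character in the breaking bonds. It reasoned that the bond next to the cyano-bearing carbon would lengthen slightly sooner, so C2-C5 should change before C6-C7. The forecaster argued that the breaking bonds would have to stretch before the new furan ring paid off, so the transition state should lie about midway between the two ends.

Now to the path, and the two bonds to watch are C6-C7 and C2-C5. Unless something else is named, an energy here is an electronic energy at B3LYP-D3(BJ)/def2-SVP in the gas phase, and a barrier is counted from the minimum at the reactant end of the path. Bond orders are Wiberg bond orders in the IAO basis. 4% into the stretch of the path in which the bonds change, the electronic energy at B3LYP-D3(BJ)/def2-SVP in the gas phase stands at 6.5 kcal/mol above the minimum at the reactant end of the path; C6-C7 is 1.68 Å long (bond order 0.90), C2-C5 is 1.66 Å long (0.91).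

Do C6-C7 and C2-C5 change one after the other? The blind forecast that C2-C5 would change before C6-C7 along the path does not hold: along the path C6-C7 and C2-C5 change together. C6-C7 reaches half of its change at 45% of the stretch of the path in which the bonds change. C2-C5 reaches half of its change at 47% of that stretch. As for the shape of the path, the blind forecast that the path would run in one stage holds: along the path the bonds change in one stage.

Where does the transition state lie? The transition state comes at 53% of the stretch of the path in which the bonds change. The blind forecast that the transition state would be central does not hold: the two breaking bonds have made 61% of their change in bond order at the transition state, on average: by that measure (under 40% early, over 60% late) it is late; where it lies on the way, in per cent of the stretch, is another measure.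

How high is it? For the height, the calculation gives a 43.4 kcal/mol barrier in electronic energy above the minimum at the reactant end of the path at ωB97M-V/def2-TZVP//B3LYP-D3(BJ)/def2-SVP in the gas phase. The path itself has a 39.8 kcal/mol barrier in electronic energy above the minimum at the reactant end of the path at B3LYP-D3(BJ)/def2-SVP in the gas phase. The blind forecast of 31.0 kcal/mol for the barrier in electronic energy above the minimum at the reactant end of the path at B3LYP-D3(BJ)/def2-SVP in the gas phase came out 8.8 kcal/mol too low.

On the far side of the transition state, back to C6-C7 and C2-C5. 96% into the stretch of the path in which the bonds change, the electronic energy at B3LYP-D3(BJ)/def2-SVP in the gas phase stands at 25.6 kcal/mol above the minimum at the reactant end of the path; C6-C7 is 2.61 Å long (bond order 0.06), C2-C5 is 2.59 Å long (0.06). At 96% of that stretch the path is not yet at its end: the energy there lies 11.9 kcal/mol above the minimum at the product end of the path. The whole step comes with a reaction energy of 13.7 kcal/mol in electronic energy between the minima at the two ends of the path at B3LYP-D3(BJ)/def2-SVP in the gas phase. The blind forecast of a large driving force does not hold in electronic energy at this level: the step is uphill.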